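Which bonds have to be made and broken in `Cl[C:6]1=[CH:3]CC[CH:2]=[CH:1]1.O=C[CH:9]=[CH2:5]>>O=C[C@@H:9]1[C@@H:2]2CC[C@@H:3]([C:6](Cl)=[CH:1]2)[CH2:5]1`, and what should I allow for on its barrier?

As drawn, from left to right, this step is a Diels-Alder reaction.

Two bonds have to be made, C3-C5 and C2-C9. Four others change their order: C3-C6 drops to a single bond, C1-C2 drops to a single bond and C5-C9 drops to a single bond, while C6-C1 rises to a double bond. Those four stay in place as links, so nothing is broken outright.

Now the two molecules. The diene `Cl[C:6]1=[CH:3]CC[CH:2]=[CH:1]1` is a six-membered carbon ring whose double bonds, C3-C6 and C1-C2, are joined through C6-C1. Its ends are C3 and C2, each bearing one hydrogen, and two methylene groups close the ring between them. Chlorine sits on C6, an inner carbon of the diene, and C1 bears a hydrogen. So the end C3 stands next to the carbon with the chlorine.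

The partner `[CH2:5]=[CH:9]C=O` has one carbon-carbon double bond, C5-C9. C5 is its methylene end, with two hydrogens. C9 bears one hydrogen and the formyl group, whose carbon-oxygen double bond is drawn unchanged on both sides. As drawn, the methylene end C5 joins C3, and C9, with its formyl group, joins C2.

In the product `O=C[C@H:9]1[CH2:5][C@H:3]2CC[C@@H:2]1[CH:1]=[C:6]2Cl` the old ring carries a two-carbon bridge, C5 and C9, between C3 and C2, and the chlorine stands on the one double bond in that ring. At the saddle point the reacting atoms form a ring of six atoms, and the shape there is exo, with the formyl group s-cis to the C5-C9 double bond.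

Counted from the separated molecules: electronic energies, gas phase, geometries from B3LYP-D3(BJ)/def2-SVP throughout. This step's barrier is 18.7 kcal/mol at B3LYP/def2-SVP and 8.6 kcal/mol at B3LYP-D3(BJ)/def2-SVP: it moves by -10.1 kcal/mol. Eight of ten of the 3,831 steps of its class computed alike show a move between -12.3 kcal/mol and -9.0 kcal/mol, with a median of -10.5 kcal/mol: this step lies inside that span. What to allow for on a next step of this class computed alike: 1.8 kcal/mol around the barrier at B3LYP/def2-SVP with the class's median added, as in eight of ten or more of these steps. Held against this step: the sum, 8.2 kcal/mol, lies 0.4 kcal/mol from the barrier at B3LYP-D3(BJ)/def2-SVP, 8.6 kcal/mol: inside the allowance. This step's barrier is better taken from ωB97M-V/def2-TZVP, which on the same geometries gives 17.2 kcal/mol.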